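`C[C:1](C)=[O+:3][O-:8].COC(=O)CC1([SH:9])CC1`

What has to be made and broken at C1, S9, O8 and H9 in `C[C:1](C)=[O+:3][O-:8].COC(=O)CC1([SH:9])CC1>>COC(=O)CC1([S:9][C:1](C)(C)[O:3][OH:8])CC1`?

As drawn, from left to right, this step is an addition of the S-H bond of a single thiol molecule across a carbonyl oxide, computed in the gas phase.

C1-S9 forms, O8-H9 forms, and S9-H9 breaks. C1-O3 drops to a single bond.

Which molecule brings C1? It is the carbonyl oxide. Two methyl groups sit on C1. C1 is drawn double to O3, O3 bears a formal positive charge, and the terminal O8 bears a formal negative charge.

Which molecule brings S9? It is a thiol built on a cyclopropane ring, uncharged as drawn. One ring carbon bears both the thiol group and a methylene group, and that methylene group leads to a methyl ester. H9 is the one hydrogen on S9.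

What stands on the product side? There is one molecule, and it carries no formal charge on any atom. The two reactants are joined through S9, which is now the sulfur of a sulfide, bridging C1 and the ring carbon. C1 is bonded to S9 and O3 by single bonds. O8 is the end of a hydroperoxide group and carries the former H9.

In this class two molecules become one; both reaction energies are taken between the separate, relaxed molecules of the two sides, the reactant side's energy being taken off the product side's; the level is B3LYP-D3(BJ)/def2-SVP in the gas phase, for geometries and harmonic frequencies too; 298.15 K, every species an ideal gas at 1 atm; the entropy term means minus the temperature times the entropy of the product side less that of the reactant side, so lost entropy shows as a plus. This step has an electronic reaction energy of -40.7 kcal/mol; in free energy it stands at -20.7 kcal/mol: a correction of +20.0 kcal/mol. By itself the entropy term is +15.7 kcal/mol: of two molecules' translation and rotation only one molecule's is left in the product; zero-point energy and thermal enthalpy account for the other +4.3 kcal/mol of the correction. For the 30,148 computed steps of whatever class in which two molecules become one, the largest with 28 non-hydrogen atoms, the corrections have +18.1 kcal/mol as their median, and four in five of them lie from +16.0 kcal/mol to +19.8 kcal/mol; for a similar step of a class not counted here the rule by the count of molecules says: add 18.1 kcal/mol to its electronic reaction energy; margin 2.1 kcal/mol. The margin is too narrow for some kinds of joining, though, whose correction is only about 15 kcal/mol. The 92 steps counted for this class have their median correction at +17.8 kcal/mol, and four in five of the corrections lie between +17.0 kcal/mol and +19.1 kcal/mol; the step told here stands over that range. To estimate the reaction energy in free energy of a further step of this class, add 17.8 kcal/mol to its electronic reaction energy and allow a margin of 1.3 kcal/mol, which is that range's greatest distance from the median and holds at least four in five of the counted corrections; both margins are on the correction between the two kinds of energy, neither on the level's own error. For this step the count of molecules alone leads to -22.6 kcal/mol, the calculation to -20.7 kcal/mol: a gap of 1.9 kcal/mol, inside the count's margin of 2.1 kcal/mol. Worked with the class's median, -40.7 kcal/mol plus 17.8 kcal/mol comes to -22.9 kcal/mol, which lies 2.2 kcal/mol from the computed -20.7 kcal/mol, outside the class's margin of 1.3 kcal/mol; here the rule by the count of molecules comes nearer.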